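Start with the frontier orbitals, and for those you need the two molecules in front of you: partner A is `[O-:2][N+:9]#[C:5]c1cccs1`, which bears O2, C5 and N9, and partner B is `C[C:4]#[C:1]C(F)(F)F`, which bears C1 and C4. What do the orbitals look like? Partner A offers the HOMO of partner A at -6.3 eV at B3LYP-D3(BJ)/def2-SVP and the LUMO of partner A at -1.7 eV at B3LYP-D3(BJ)/def2-SVP. Turn to partner B and you find the HOMO of partner B at -8.2 eV at B3LYP-D3(BJ)/def2-SVP and the LUMO of partner B at 0.1 eV at B3LYP-D3(BJ)/def2-SVP. Now pair each HOMO with the LUMO of the other molecule: the gap from the HOMO of partner A to the LUMO of partner B at B3LYP-D3(BJ)/def2-SVP, 6.4 eV, and the gap from the HOMO of partner B to the LUMO of partner A at B3LYP-D3(BJ)/def2-SVP, 6.5 eV, are about the same. Which partner gives electrons, then? Keep that question open while we draw the step.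

Here it is: `c1csc([C:5]#[N+:9][O-:2])c1.C[C:4]#[C:1]C(F)(F)F>>C[c:4]1[c:5](-c2cccs2)[n:9][o:2][c:1]1C(F)(F)F`. The step drawn here, read from left to right, is a 1,3-dipolar cycloaddition of a nitrile oxide to an alkyne. What has to happen? Two bonds form, C5-C4 and O2-C1, and the product carries a ring of five atoms. And the groups? C5 bears the thiophene ring, C4 bears a methyl group and C1 bears a trifluoromethyl group. So the two ends of partner B are different. Each new bond gets its own question.

How long are the new bonds at the transition state? The optimised structure has C5-C4 at 2.27 Å and O2-C1 at 2.22 Å at the transition state. Compare the finished ring, with a C5-C4 distance of 1.45 Å at the product end of the path and an O2-C1 distance of 1.34 Å. Before we go on, a convention: bond orders are Wiberg bond orders in the IAO basis and charges are IAO charges, at B3LYP-D3(BJ)/def2-SVP. How far has each new bond come? Here, C5-C4 has made 20% of its change in bond order at the transition state, and O2-C1 has made 19% of its change in bond order. In the calculation, at the transition state, C5-C4 and O2-C1 are about equally far along. What about the bonds already present? The same structure carries a C5-N9 bond order of 2.05 at the transition state, a C4-C1 bond order of 2.51 and an N9-O2 bond order of 1.43. Where does this point lie on the path? The saddle point is early, and the path runs in one stage.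

Back to our open question, which partner gives electrons? Partner A has given up 0.04 e of charge at the transition state, and partner B has taken up 0.04 e of charge at the transition state.

Now to energies, where energies are given in enthalpy at ωB97M-V/def2-TZVP//B3LYP-D3(BJ)/def2-SVP in the gas phase and a barrier is counted from the separated molecules, unless something else is named. What does it cost to bend each partner into shape? The electronic distortion energy of partner B at B3LYP-D3(BJ)/def2-SVP in the gas phase, 8.5 kcal/mol, is smaller than that of partner A, 17.1 kcal/mol. The two bent partners then meet with an electronic interaction energy of -14.6 kcal/mol between the two distorted partners at the transition state at B3LYP-D3(BJ)/def2-SVP in the gas phase. How high is the barrier? The calculation gives a 14.8 kcal/mol barrier in enthalpy above the separated molecules at ωB97M-V/def2-TZVP//B3LYP-D3(BJ)/def2-SVP in the gas phase. And where does the step end? It ends with a reaction energy of -78.4 kcal/mol in enthalpy between the separate, relaxed molecules of the two sides at ωB97M-V/def2-TZVP//B3LYP-D3(BJ)/def2-SVP in the gas phase.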